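`C[N-:6][N+:8]#[C:2]C(F)(F)F.[CH:7]#[CH:3]`

How far, and which way, is the barrier of this reaction corrected, and what margin goes with a further reaction of its class? At the saddle point the reacting atoms form a ring of five, N6, N8 and C2 from one molecule and C7 and C3 from the other, in `C[N-:6][N+:8]#[C:2]C(F)(F)F.[CH:7]#[CH:3]>>C[n:6]1[n:8][c:2](C(F)(F)F)[cH:7][cH:3]1`. As drawn, from left to right, this step is a 1,3-dipolar cycloaddition of a nitrile imine to an alkyne.

The nitrile imine is `C[N-:6][N+:8]#[C:2]C(F)(F)F`. Its reacting part is a chain of three atoms: C2, N8 and N6. N6, the end nitrogen, bears a methyl group and the formal negative charge, and a single bond joins it to N8. N8, the middle atom, bears the formal positive charge and carries no substituent. C2, the end carbon, has a triple bond to N8 and bears the trifluoromethyl group. The alkyne is `[CH:7]#[CH:3]`: two carbons, C7 and C3, joined by a triple bond, with one hydrogen on each. As drawn, the two ends of the alkyne are identical, and only the labels tell them apart: C7 is the carbon that bonds to C2, and C3 is the carbon that bonds to N6.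

Two bonds form, C2-C7 and N6-C3, one at each end of the three-atom chain, and no bond breaks. C2-C7 joins carbon to carbon, and N6-C3 joins nitrogen to carbon. C2-N8 and C7-C3, both drawn triple on the left, are ring bonds on the right. The product, `C[n:6]1[cH:3][cH:7][c:2](C(F)(F)F)[n:8]1`, is new by its five-membered ring with two adjacent nitrogens and no formal charge: the methyl group stands on N6, the trifluoromethyl group on C2, a hydrogen on each of C7 and C3, and N8 bears no substituent.

In this class two molecules meet at the saddle point; level, geometries and harmonic frequencies: B3LYP-D3(BJ)/def2-SVP; ideal gases, 298.15 K, 1 atm each; barriers count from the separated molecules. From electronic to Gibbs free energy a barrier adds three changes: zero-point energy, thermal enthalpy, and entropy times minus the temperature. In electronic energy 3.2 kcal/mol, in free energy 14.6 kcal/mol: this reaction's correction comes to +11.4 kcal/mol. By itself the entropy term is +11.4 kcal/mol: two molecules that moved freely are one unit at the saddle point, and that motion is now vibration. 108 reactions counted for the class: a median correction of +12.3 kcal/mol, four in five between +11.3 kcal/mol and +13.9 kcal/mol; here it lies inside that range. Among these reactions a correction of +12.3 kcal/mol brought the electronic barrier to the one in free energy, within a margin of 1.6 kcal/mol, in at least four cases in five. This reaction's own sum, 15.5 kcal/mol, misses the computed 14.6 kcal/mol by 0.9 kcal/mol: inside the margin.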